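How does this step run, bond by bond: `N#C[C:5]1([N+:6](=[O:4])[O-:1])CCCC[CH2:2]1>>N#C[C:5]1=[CH:2]CCCC1.[N:6](=[O:4])[OH:1]`?

Start with the drawing. The reactant has a six-membered ring. C5 is a ring carbon that carries the cyano group and, through C5-N6, the nitro group. N6 holds O4 by a double bond and O1 by a single bond, and the formal negative charge stands on O1. Next to C5 lies the ring carbon C2, which carries H2.

The step drawn here, read from left to right, is a five-centre loss of nitrous acid from a nitroalkane.

Now compare the two sides. H2-O1 forms, H2-C2 breaks, C5-N6 breaks, and C2-C5 rises to a double bond. That leaves several open questions. Does the path pass through an intermediate? How long are the three bonds at the saddle point, and how far has each come? What happens to the charge on the travelling hydrogen?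

On the first question, the path runs in one stage. The optimised saddle point has 1.29 Å for H2-O1 and 1.33 Å for H2-C2 and 2.26 Å for C5-N6 at the transition state. For the hydrogen's two bonds, along the path H2-C2 and H2-O1 change together.

Next comes the progress of each bond. Charges are IAO charges and bond orders are Wiberg bond orders in the IAO basis, at B3LYP-D3(BJ)/def2-SVP. H2-C2 has covered 55% of the way to its product bond order at the transition state, H2-O1 has covered 49% of the way to its product bond order, and C5-N6 has covered 75% of the way to its product bond order. Across the three, the three forming and breaking bonds have made 59% of their change in bond order on average, and the saddle point is central. In the ring, the calculation has C2-C5 with a bond order of 1.35 at the transition state.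

Turn to the hydrogen itself. The calculation assigns a charge of 0.16 e on H2 at the reactant end of the path and a charge of 0.28 e on H2 at the transition state.

That leaves the energy: how high is the pass, and where does the step end? For this, here the level is PBE0-D3(BJ)/def2-TZVP//B3LYP-D3(BJ)/def2-SVP in the gas phase, energies are told in free energy (low modes after Grimme, 1 M) and a barrier is measured from the minimum at the reactant end of the path, save where something else is named. The step has to clear a barrier of 36.5 kcal/mol above the minimum at the reactant end of the path, in free energy (low modes after Grimme, 1 M) at PBE0-D3(BJ)/def2-TZVP//B3LYP-D3(BJ)/def2-SVP in the gas phase. Its end comes with a reaction energy that comes to 5.8 kcal/mol between the minima at the two ends of the path, in free energy (low modes after Grimme, 1 M) at PBE0-D3(BJ)/def2-TZVP//B3LYP-D3(BJ)/def2-SVP in the gas phase.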